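`O=[C:3]=[C:5](F)F.CC[C:2]#[C:1]C(=O)N(C)C`

Two fluorine atoms sit on C5 of the ketene `O=[C:3]=[C:5](F)F`, whose C3 carries the oxygen; in the alkyne `CC[C:2]#[C:1]C(=O)N(C)C`, an ethyl group stands on C2 and a dimethylamide group on C1. The step as drawn is `O=[C:3]=[C:5](F)F.CC[C:2]#[C:1]C(=O)N(C)C>>CC[C:2]1=[C:1](C(=O)N(C)C)[C:5](F)(F)[C:3]1=O`. As drawn, from left to right, this step is a [2+2] cycloaddition of a ketene with an alkyne to a cyclobutenone. Two bonds form, C5-C1 and C3-C2. C5-C3, drawn double in the ketene, is drawn single in the product; C2-C1, drawn triple in the alkyne, is drawn double there. The product has a four-membered ring of C1, C2, C3 and C5, with the two fluorine atoms still on C5 and the oxygen still double-bonded to C3.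

The saddle point and the minima on both sides were optimised at B3LYP-D3(BJ)/def2-SVP in gas phase. Every other level below is a single point on those structures. Three questions are open. How high is the saddle point at the level of the optimisation? What do the two single-point levels give for it? And how far apart do these numbers lie?

Unless something else is named, barriers are counted from the complex of the two partners and given in electronic energy, in the gas phase, at B3LYP-D3(BJ)/def2-SVP. On the optimised structures, the climb to the saddle point comes out as a barrier that comes to 11.4 kcal/mol above the complex of the two partners, in electronic energy at B3LYP-D3(BJ)/def2-SVP in the gas phase. The first single point gives a barrier that comes to 11.3 kcal/mol above the complex of the two partners, in electronic energy at B3LYP/6-31G(d)//B3LYP-D3(BJ)/def2-SVP in the gas phase. A second single point yields a barrier that comes to 9.3 kcal/mol above the complex of the two partners, in electronic energy at PBE0-D3(BJ)/def2-SVP//B3LYP-D3(BJ)/def2-SVP in the gas phase.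

What of the other end of the path, the product with its four-membered ring? The optimised minima come with a -64.7 kcal/mol reaction energy between the minima at the two ends of the path, in electronic energy at B3LYP-D3(BJ)/def2-SVP in the gas phase. The first single point gives a -64.1 kcal/mol reaction energy between the minima at the two ends of the path, in electronic energy at B3LYP/6-31G(d)//B3LYP-D3(BJ)/def2-SVP in the gas phase. The second yields a -74.4 kcal/mol reaction energy between the minima at the two ends of the path, in electronic energy at PBE0-D3(BJ)/def2-SVP//B3LYP-D3(BJ)/def2-SVP in the gas phase.

Now the shifts of the barrier, taken in the same order. In electronic energy in the gas phase, the change from B3LYP-D3(BJ)/def2-SVP to B3LYP/6-31G(d)//B3LYP-D3(BJ)/def2-SVP moves the barrier, counted from the complex of the two partners, by 0.1 kcal/mol: the two values count as about the same. For the second single point, in electronic energy in the gas phase, the change from B3LYP-D3(BJ)/def2-SVP to PBE0-D3(BJ)/def2-SVP//B3LYP-D3(BJ)/def2-SVP lowers the barrier, counted from the complex of the two partners, by 2.1 kcal/mol.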